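The nitrone `CC/[CH:8]=[N+:7](/C)[O-:3]` carries an ethyl group on C8 and a methyl group on N7, with O3 as its oxygen end. The alkene `COC[CH:6]=[CH2:4]` carries a methoxymethyl group on C6, and C4 is its unsubstituted methylene end. The second alkene, `FC(F)(F)C(F)(F)[CH:6]=[CH2:4]`, has a pentafluoroethyl group on C6, and everything else stays as it is. Two bonds form, C8-C6 and O3-C4, and a ring closes: `CC/[CH:8]=[N+:7](/C)[O-:3].COC[CH:6]=[CH2:4]>>CC[C@H:8]1[N:7](C)[O:3][CH2:4][C@@H:6]1COC`. The group that varies sits on an atom that gains a bond.

From the structures one would expect the nitrone to give electron density to the empty orbital of the alkene. The forecaster reasoned that the pentafluoroethyl group would pull density out of the double bond and lower that orbital, and that this would strengthen the interaction. The methoxymethyl group should act much like a plain alkyl group and offer little electronic help. The forecaster concluded that the pentafluoroethyl member should have the lower barrier. It expected a clear but undramatic gap because the fluorinated group would act only through induction.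

Unless something else is named, an energy here is an electronic energy at ωB97M-V/def2-TZVP on geometries from B3LYP-D3(BJ)/def2-SVP in the gas phase and a barrier is counted from the separated molecules. The blind forecast that the pentafluoroethyl member would have the lower barrier holds: the barrier in electronic energy above the separated molecules at ωB97M-V/def2-TZVP//B3LYP-D3(BJ)/def2-SVP in the gas phase for the pentafluoroethyl member, 9.2 kcal/mol, is lower than that for the methoxymethyl member, 13.9 kcal/mol. In the calculation, the barrier in electronic energy above the separated molecules at ωB97M-V/def2-TZVP//B3LYP-D3(BJ)/def2-SVP in the gas phase of the pentafluoroethyl member lies 4.7 kcal/mol below that of the methoxymethyl member. As to the size of that gap, the blind forecast of 2.0 kcal/mol for the gap by which the pentafluoroethyl member would lie below the other, both barriers taken in electronic energy above the separated molecules at ωB97M-V/def2-TZVP//B3LYP-D3(BJ)/def2-SVP in the gas phase, came out 2.7 kcal/mol too small.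

Each transition state is endo, its reacting atoms forming a ring of five atoms. By bond order is meant the Wiberg bond order in the IAO basis, by charge the IAO charge, at B3LYP-D3(BJ)/def2-SVP. The varied group stands on C6. The charge on that atom is the next question. The calculation finds that the charge on C6 at the transition state of the methoxymethyl member, -0.20 e, is more positive than that at the transition state of the pentafluoroethyl member, -0.25 e. At the other alkene carbon, the methoxymethyl member shows a charge of -0.22 e on C4 at the transition state of the methoxymethyl member, and the pentafluoroethyl member shows a charge of -0.20 e on C4 at the transition state of the pentafluoroethyl member. For the two forming bonds, O3-C4 and C8-C6 are about equally far along at the transition state of the pentafluoroethyl member. Across the remaining measures, the two members are about the same in the mean share of their change in bond order that the two forming bonds have made, the charge on C8, the charge on O3 and the synchronicity, all at the transition state. At the end of the step, the reaction energy in electronic energy between the separate, relaxed molecules of the two sides at ωB97M-V/def2-TZVP//B3LYP-D3(BJ)/def2-SVP in the gas phase for the methoxymethyl member, -32.7 kcal/mol, is higher than that for the pentafluoroethyl member, -34.5 kcal/mol. A second pair of barriers closes the comparison: the barrier in electronic energy above the separated molecules at B3LYP-D3(BJ)/def2-SVP in the gas phase for the pentafluoroethyl member, 2.9 kcal/mol, is lower than that for the methoxymethyl member, 8.6 kcal/mol.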